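`Br[C:1](=[CH2:9])[CH:2]=[O:4].CCO[C:7](C)=[CH2:6]`

Let us start with what has to be made: the bonds C9-C6 and O4-C7, both new, in the reaction as drawn, `Br[C:1](=[CH2:9])[CH:2]=[O:4].CCO[C:7](C)=[CH2:6]>>CCO[C@:7]1(C)[O:4][CH:2]=[C:1](Br)[CH2:9][CH2:6]1`. No bond breaks outright as drawn. What gives way is double-bond character: C9-C1 drops to a single bond, C2-O4 drops to a single bond, and C6-C7 drops to a single bond, while C1-C2 rises to a double bond. As drawn, from left to right, this step is a hetero-Diels-Alder reaction of a heterodiene with an alkene. The bromine stays on C1, and C7 carries the ethoxy group and the methyl group into a ring of six atoms that holds O4.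

At the saddle point the reacting atoms form a ring of six atoms, and the shape is exo, with the methyl group as the reference group. The saddle point and the minima on both sides were optimised at B3LYP-D3(BJ)/def2-SVP, and every other level on our board is a single point on those structures. How high is the barrier at the geometry's own level? What does each of the five other levels do to that number? And what does the reaction energy come to at each of them? Here the level is B3LYP-D3(BJ)/def2-SVP in the gas phase, energies are told in electronic energy and a barrier is measured from the separated molecules, save where something else is named.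

We take the shifts line by line, each from the geometry's own level. On the opening line of the board, set against B3LYP-D3(BJ)/def2-SVP, B3LYP/6-31G(d)//B3LYP-D3(BJ)/def2-SVP raises the barrier, counted from the separated molecules, by 8.1 kcal/mol; both barriers are in electronic energy in the gas phase. We write a second line beneath it, and there set against B3LYP-D3(BJ)/def2-SVP, B3LYP-D3(BJ)/def2-TZVP//B3LYP-D3(BJ)/def2-SVP raises the barrier, counted from the separated molecules, by 4.8 kcal/mol; both barriers are in electronic energy in the gas phase. On the third line, set against B3LYP-D3(BJ)/def2-SVP, M06-2X/def2-TZVP//B3LYP-D3(BJ)/def2-SVP raises the barrier, counted from the separated molecules, by 7.5 kcal/mol; both barriers are in electronic energy in the gas phase. The fourth line tells us that set against B3LYP-D3(BJ)/def2-SVP, PBE0-D3(BJ)/def2-TZVP//B3LYP-D3(BJ)/def2-SVP raises the barrier, counted from the separated molecules, by 2.3 kcal/mol; both barriers are in electronic energy in the gas phase. And on the fifth line, set against B3LYP-D3(BJ)/def2-SVP, ωB97X-D/def2-TZVP//B3LYP-D3(BJ)/def2-SVP raises the barrier, counted from the separated molecules, by 7.2 kcal/mol; both barriers are in electronic energy in the gas phase.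

Now we write the barriers themselves beside those lines, in the same order, with the geometry's own level at the head of the list. With the saddle point and the minima on both sides kept as optimised at B3LYP-D3(BJ)/def2-SVP, the barrier in electronic energy above the separated molecules in the gas phase comes to 5.5 kcal/mol at B3LYP-D3(BJ)/def2-SVP, 13.6 kcal/mol at B3LYP/6-31G(d), 10.3 kcal/mol at B3LYP-D3(BJ)/def2-TZVP, 13.0 kcal/mol at M06-2X/def2-TZVP, 7.8 kcal/mol at PBE0-D3(BJ)/def2-TZVP and 12.7 kcal/mol at ωB97X-D/def2-TZVP.

That leaves the other end of the path, and we ask the same thing of the product. For the ring `CCO[C@@]1(C)CCC(Br)=CO1`, the geometry's own level gives a -34.5 kcal/mol reaction energy at B3LYP-D3(BJ)/def2-SVP in the gas phase, in electronic energy, between the separate, relaxed molecules of the two sides. On the second line of this list stands a -26.1 kcal/mol reaction energy at B3LYP/6-31G(d)//B3LYP-D3(BJ)/def2-SVP in the gas phase, in electronic energy, between the separate, relaxed molecules of the two sides, and on the third a -26.0 kcal/mol reaction energy at B3LYP-D3(BJ)/def2-TZVP//B3LYP-D3(BJ)/def2-SVP in the gas phase, in electronic energy, between the separate, relaxed molecules of the two sides. The fourth line carries a -34.1 kcal/mol reaction energy at M06-2X/def2-TZVP//B3LYP-D3(BJ)/def2-SVP in the gas phase, in electronic energy, between the separate, relaxed molecules of the two sides, and the fifth a -36.0 kcal/mol reaction energy at PBE0-D3(BJ)/def2-TZVP//B3LYP-D3(BJ)/def2-SVP in the gas phase, in electronic energy, between the separate, relaxed molecules of the two sides. The list closes on a -32.1 kcal/mol reaction energy at ωB97X-D/def2-TZVP//B3LYP-D3(BJ)/def2-SVP in the gas phase, in electronic energy, between the separate, relaxed molecules of the two sides.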